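Bonds to make and break, going by the labels in `CC[C@:2](C)([C:4]#[CH:1])[OH:9]>>CC[C:2](C)=[C:4]=[CH:1][OH:9]`: O9-C1 forms, C2-O9 breaks. A class here gathers steps in which the same bonds change; in this step a carbon-oxygen bond forms, a carbon-oxygen bond breaks, a carbon-carbon single bond becomes a double bond and a carbon-carbon triple bond becomes a double bond; its fellow members are steps that start from one molecule, from two public data sets, recomputed here. Membership goes by the changing bonds and by which of them share an atom, not by what else the molecule bears; the largest member has 8 non-hydrogen atoms. The reactant is a tertiary propargylic alcohol, a single open-chain molecule with no charged atom. C2 is its stereocentre as drawn and carries four different groups: an ethyl group, a methyl group, the hydroxyl oxygen O9 and the alkyne carbon C4. C4 is the inner alkyne carbon, with a single bond to C2 and a triple bond to C1. C1 is the terminal alkyne carbon; it bears one hydrogen and no oxygen. O9 bears one hydrogen, and C2 is its only carbon neighbour. The step takes O9 from C2 over to C1, with C4 between them. At the saddle point O9, C2, C4 and C1 form a ring of four atoms. C4-C1, drawn as a triple bond in the reactant, is a double bond in the product, and C2-C4 rises to a double bond. New in the product is an allene unit: C4 carries two double bonds and no substituent, C2 bears the ethyl and methyl groups and no oxygen, and C1 bears one hydrogen and the hydroxyl group. The drawing of the product has no stereo mark. Geometries from B3LYP-D3(BJ)/def2-SVP; on them electronic energies in the gas phase, barriers from the minimum at the reactant end of the path. Between M06-2X/def2-TZVP and ωB97M-V/def2-TZVP this step's barrier moves by -5.1 kcal/mol: from 68.6 kcal/mol to 63.5 kcal/mol. The 34 steps of its class computed alike show -5.3 kcal/mol in the median for that change, eight of ten between -6.0 kcal/mol and -4.7 kcal/mol: this step lies inside that span. The rule to carry over to a next step of this class computed alike: barrier at M06-2X/def2-TZVP plus the class's median gives the barrier at ωB97M-V/def2-TZVP, within 0.7 kcal/mol for eight of ten or more of the steps counted. On this step itself the barrier at M06-2X/def2-TZVP lies 5.1 kcal/mol from the one at ωB97M-V/def2-TZVP; the median added brings it to 63.3 kcal/mol, 0.2 kcal/mol away: within the allowance. This step is one of the 34 steps counted.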